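Take the reaction as drawn: `CCC/[CH:9]=[CH:1]\[O:6][CH2:2][C:5]#[CH:3]>>CCC[C@H:9]([CH:3]=[C:5]=[CH2:2])[CH:1]=[O:6]`. What sits on the reacting atoms? Start at the propyl end of the reactant. C9 carries a propyl group and one hydrogen, and a double bond joins it to C1. C1 carries one hydrogen and the ether oxygen O6. O6 links across to C2, a methylene carbon, and C2 is joined to C5. C5 bears no hydrogen and is triply bonded to C3, and C3 carries one hydrogen at the open end of the alkyne. So the propyl group on C9 is the one substituent other than hydrogen on this chain of six atoms.

The step drawn here, read from left to right, is a propargyl Claisen-type [3,3]-sigmatropic rearrangement to an allene.

What happens to the bonds? Walk along the chain and compare the two sides atom by atom. One bond forms and one breaks. C9-C3 forms, and it joins the two ends of the chain. O6-C2 breaks, and it is the bond in the middle of the chain. The other four bonds stay in place and change their order. C1-O6 rises to a double bond, and O6 ends as the oxygen of an aldehyde group on C1. C9-C1 drops to a single bond. C2-C5 rises to a double bond, and C5-C3 goes from triple to double, so C3, C5 and C2 end as an allene with C2 as its methylene end.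

Does any hydrogen move? None does: C1, C9 and C3 keep one each, and C2 keeps its two. And what does C9 carry in the product? It has four different groups: the propyl group, its hydrogen, the aldehyde carbon C1 and the allene carbon C3, and the product is drawn with this one stereocentre. At the saddle point, C9, C1, O6, C2, C5 and C3 form a ring of six atoms.

Counted from the minimum at the reactant end of the path, the energies are electronic, at B3LYP-D3(BJ)/def2-SVP in the gas phase; how far a bond has come is measured by the share made of its change in Wiberg bond order from end to end of the path. This step's barrier is 27.1 kcal/mol and its reaction energy -22.8 kcal/mol. The saddle point in numbers: C9-C3 2.22 Å (bond order 0.32) and O6-C2 1.79 Å (bond order 0.53). There the two forming and breaking bonds have come 38% of their way on the mean; in its class, 150 steps computed alike, the median is 39% and eight of ten lie between 32% and 40%: this step lies inside that span. These steps split at their median reaction energy, -23.1 kcal/mol: the more downhill half has its saddle points at a median of 37%, the other half at 40%: in this class the bonds have come less far at the saddle points of the more downhill steps; this step is of the less downhill half. Three classes, computed alike and ordered by their median reaction energies, each with that median and, behind it, the median of how far the bonds have come at its saddle points: 62 steps of the kind a 1,3-dipolar cycloaddition of a nitrile imine to a carbonyl group: -43.1 kcal/mol, 26%; this step's own class, 150 steps: -23.1 kcal/mol, 39%; 36 steps of the kind a [2+2] cycloreversion of a beta-lactam to an alkene and an isocyanate: +13.8 kcal/mol, 66%. A next step of this step's class has 7 points to allow for around the class's median: eight of ten or more of its steps keep within that; less far the more downhill that next step is.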